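`C[C:4](C(F)(F)F)=[CH2:10].Fc1c(F)c(F)c([C:9](=[O:6])[O:3][OH:7])c(F)c1F>>C[C@@:4]1(C(F)(F)F)[CH2:10][O:7]1.Fc1c(F)c(F)c([C:9]([OH:6])=[O:3])c(F)c1F`

`C[C:4](CC#N)=[CH2:10].Fc1c(F)c(F)c([C:9](=[O:6])[O:3][OH:7])c(F)c1F>>C[C@@:4]1(CC#N)[CH2:10][O:7]1.Fc1c(F)c(F)c([C:9]([OH:6])=[O:3])c(F)c1F`

Each of the two reactions drawn here, read from left to right, is an epoxidation of an alkene by a peracid (the Prilezhaev reaction).

The single change between the two structures lies in the group on C4: the trifluoromethyl member carries a trifluoromethyl group there, and the cyanomethyl member carries a cyanomethyl group, whose methylene carbon stands between C4 and the cyano group. Each alkene has a carbon-carbon double bond, C10-C4, with a methylene end at C10; C4 also bears a methyl group. The oxidant in both reactions is one peracid, pentafluoroperbenzoic acid. Its pentafluorophenyl ring is attached to the carbonyl carbon C9, which holds the carbonyl oxygen O6 and the peroxide oxygen O3. O3 is bonded to O7, and O7 carries the acidic hydrogen H7.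

In both reactions, C10-O7 and C4-O7 form, and O7-O3 breaks. O7-H7 breaks and H7-O6 forms. C10-C4 drops to a single bond, O3-C9 rises to a double bond, and C9-O6 drops to a single bond. The group that differs stands directly on C4, an atom of the alkene that forms a new bond to O7.

The products of each reaction are an epoxide, a three-membered ring of two carbons and one oxygen, with the methyl group and the varied group on one ring carbon, and pentafluorobenzoic acid.

The kind of energy and the medium stay the same throughout: electronic energy, in the gas phase; at 1.0 kcal/mol or less a gap counts as too close to call; the two barriers have the same kind of zero: the separated molecules; the geometries come from B3LYP-D3(BJ)/def2-SVP for both levels.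

The barriers at B3LYP-D3(BJ)/def2-SVP are 12.8 kcal/mol for the trifluoromethyl member and 9.7 kcal/mol for the cyanomethyl member; between the two lies a gap of 3.1 kcal/mol, the cyanomethyl member being the lower.

At ωB97M-V/def2-TZVP one finds a barrier of 23.7 kcal/mol for the trifluoromethyl member and of 20.4 kcal/mol for the cyanomethyl member; between the two lies a gap of 3.3 kcal/mol, the cyanomethyl member being the lower.

From B3LYP-D3(BJ)/def2-SVP to ωB97M-V/def2-TZVP the trifluoromethyl member's barrier moves by +10.9 kcal/mol and the cyanomethyl member's by +10.7 kcal/mol; the cyanomethyl member's barrier less the trifluoromethyl member's makes a gap of -3.1 kcal/mol before the change and of -3.3 kcal/mol after, a move of 0.2 kcal/mol.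

Among 474 counted pairs that 397 reactions of the class form, barriers move by 11.5 kcal/mol in the median, gaps by 0.7 kcal/mol, each taken without its sign; in eight of ten pairs the gap moves by 1.3 kcal/mol at most; 354 of the pairs have a gap that is called at B3LYP-D3(BJ)/def2-SVP: at ωB97M-V/def2-TZVP the order is kept in 334 of these, turned round in 2 and too close to call in 18; this pair is one of those counted.

Turning to a further pair of the class, what the gap is at B3LYP-D3(BJ)/def2-SVP serves as the estimate at ωB97M-V/def2-TZVP, and eight of ten stay within 1.3 kcal/mol of that; a single barrier is another matter: its median move, 11.5 kcal/mol, is at least twice the gap's, 0.7 kcal/mol; how true either level is lies outside these numbers.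

This pair's own move of the gap, 0.2 kcal/mol, lies within the 1.3 kcal/mol that covers eight cases of ten; and the order stands: the lower barrier is the cyanomethyl member's at B3LYP-D3(BJ)/def2-SVP and at ωB97M-V/def2-TZVP.

How often such an estimate holds was counted on some computed cases of the class; for further cases it may hold less often.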